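`[cH:8]1[cH:2][n:10][n:5][cH:9][n:4]1.CCOC(=O)/[CH:3]=[CH:7]/C`

Trust the drawing alone to begin with. On the alkene, C3 carries the ester group and C7 carries the methyl group, while in the ring C9 sits between N5 and N4, and C2 sits between N10 and C8: `[cH:8]1[cH:2][n:10][n:5][cH:9][n:4]1.CCOC(=O)/[CH:3]=[CH:7]/C>>CCOC(=O)[C@@H:3]1[C@H:9]2[N:5]=[N:10][C@H:2]([CH:8]=[N:4]2)[C@H:7]1C`. Of the six ring atoms, three are nitrogen, with N5 and N10 bonded to each other. The step drawn here, read from left to right, is a Diels-Alder reaction of an azine with an alkene or allene. Two bonds form, C2-C7 and C9-C3. N10-N5 rises to a double bond, C8-N4 rises to a double bond, and C7-C3 drops to a single bond. C2 and C9 end up bridged three ways: through N10 and N5, through C8 and N4, and through C7 and C3.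

The forecaster reasoned that an electron-poor ring would want an electron-rich partner. It argued that the ester group would pull electrons out of the alkene, which should leave a weak orbital match and a costly climb. It mistakenly thought that the methyl group should make C7 the more nucleophilic end of the alkene, but C7, β to the ester group, is the electrophilic end. The forecaster reasoned that the ester group would hold C3 back. C2-C7 was therefore expected to change slightly before C9-C3. The transition state was expected to be central, with both forming bonds clearly engaged. The path was expected to run in one stage, with no intermediate plateau.

Now to the path itself, from the reactant end onward. The setting, unless another is named: electronic energy, B3LYP-D3(BJ)/def2-SVP, the gas phase, with a barrier measured from the complex of the two partners. Bond orders are Wiberg bond orders in the IAO basis and charges are IAO charges. How far apart are C2 and C7, and C9 and C3, at the opening point? 3% of the way along the stretch of the path in which the bonds change, the electronic energy at B3LYP-D3(BJ)/def2-SVP in the gas phase lies 10.4 kcal/mol above the complex of the two partners; C2-C7 measures 2.61 Å (bond order 0.06), C9-C3 measures 2.62 Å (0.05).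

Where does the transition state lie? The transition state lies at 55% of the stretch of the path in which the bonds change. How high is that saddle point? The calculation gives a barrier of 25.4 kcal/mol above the complex of the two partners, in electronic energy at ωB97M-V/def2-TZVP//B3LYP-D3(BJ)/def2-SVP in the gas phase. Beside it stands a barrier of 24.7 kcal/mol above the complex of the two partners, in electronic energy at B3LYP-D3(BJ)/def2-SVP in the gas phase. On the height: the blind forecast of 28.0 kcal/mol for the barrier in electronic energy above the complex of the two partners at B3LYP-D3(BJ)/def2-SVP in the gas phase came out 3.3 kcal/mol too high. And its position? The blind forecast that the transition state would be central holds: early or late is judged here by the bond orders: on average the two forming bonds have come 45% of their way at the transition state (early under 40%, late over 60%), which makes it central; the place on the way, in per cent of the stretch, is a second measure.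

Do C2-C7 and C9-C3 change together or one after the other? At the transition state, C2-C7 and C9-C3 are about equally far along. C2-C7 is half changed at 57% of the stretch of the path in which the bonds change, and C9-C3 is half changed at 60% of that stretch. As for the sequence, the blind forecast that C2-C7 would change before C9-C3 along the path stays open: the calculation does not settle it.

What do C2-C7 and C9-C3 look like past the saddle point? 76% of the way along the stretch of the path in which the bonds change, the electronic energy at B3LYP-D3(BJ)/def2-SVP in the gas phase lies 17.4 kcal/mol above the complex of the two partners; C2-C7 measures 1.85 Å (bond order 0.71), C9-C3 measures 1.93 Å (0.66). At 76% of that stretch the path is not yet at its end: the energy there lies 20.3 kcal/mol above the minimum at the product end of the path. The calculation finds a -2.9 kcal/mol reaction energy between the minima at the two ends of the path, in electronic energy at B3LYP-D3(BJ)/def2-SVP in the gas phase. The blind forecast that the path would run in one stage holds: along the path the bonds change in one stage. For steps of this kind the more reliable ωB97M-V/def2-TZVP puts the reaction energy about 6 kcal/mol lower than B3LYP-D3(BJ)/def2-SVP does, which would make it about -9 kcal/mol for this step.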